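`C=C/[CH:5]=[N+:8](/C)[CH2-:3].C[C:6]#[C:9]CO`

We have two bonds to make, C5-C9 and C3-C6, and none to break outright: `C=C/[CH:5]=[N+:8](/C)[CH2-:3].C[C:6]#[C:9]CO>>C=C[C@@H:5]1[N:8](C)[CH2:3][C:6](C)=[C:9]1CO`. The step drawn here, read from left to right, is a 1,3-dipolar cycloaddition of an azomethine ylide to an alkyne.

Let us read the left side of the board slowly. In `C=C/[CH:5]=[N+:8](\[CH2-:3])C`, C5 carries the vinyl group and stands double-bonded to N8. N8 carries a methyl group and the formal positive charge. C3 is a methylene end, joined to N8 by a single bond as drawn, and it carries the formal negative charge. The other partner, `C[C:6]#[C:9]CO`, has a triple bond between C6 and C9. C6 carries a methyl group, and C9 carries a hydroxymethyl group.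

Now the right side of the board, `C=C[C@H:5]1[C:9](CO)=[C:6](C)[CH2:3][N:8]1C`. The product is a ring of five atoms with one nitrogen in it, and both formal charges are gone. C5 now bears a hydrogen, the vinyl group, N8 and C9. C3 now stands between N8 and C6, and N8 keeps its methyl group. C5-N8 drops to a single bond. C9-C6 is drawn triple on the left and double on the right. C9 now bears C5 and its hydroxymethyl group, and C6 bears C3 and its methyl group.

Two conventions go on the board now. The setting, unless another is named: electronic energy, B3LYP-D3(BJ)/def2-SVP, the gas phase, with a barrier measured from the complex of the two partners. The bond orders are of Wiberg's kind, in the IAO basis. Along the path the bonds change in one stage.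

We keep our eyes on C5-C9 and C3-C6: 26% into the stretch of the path in which the bonds change, the electronic energy at B3LYP-D3(BJ)/def2-SVP in the gas phase stands at 6.3 kcal/mol above the complex of the two partners; C5-C9 is 2.61 Å long (bond order 0.16), C3-C6 is 2.34 Å long (0.25).

How high is the saddle point above the complex of the two partners? The calculation gives a 6.3 kcal/mol barrier above the complex of the two partners, in electronic energy at B3LYP-D3(BJ)/def2-SVP in the gas phase. Beside it stands a 7.1 kcal/mol barrier above the complex of the two partners, in electronic energy at ωB97M-V/def2-TZVP//B3LYP-D3(BJ)/def2-SVP in the gas phase.

Where does the transition state lie? The transition state lies at 27% of the stretch of the path in which the bonds change.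

How far have the two forming bonds come there, in bond order? At the transition state the two forming bonds stand, on average, at 21% of their change in bond order; under 40% counts as early and over 60% as late, so it is early; the per cent of the stretch measures something else, the place on the way.

Now we read C5-C9 and C3-C6 again: 97% into the stretch of the path in which the bonds change, the electronic energy at B3LYP-D3(BJ)/def2-SVP in the gas phase stands at 49.6 kcal/mol below the complex of the two partners; C5-C9 is 1.64 Å long (bond order 0.91), C3-C6 is 1.54 Å long (0.97). The path goes on beyond the point at 97% of that stretch: the energy there is still 20.0 kcal/mol above the minimum at the product end of the path. For the step as a whole we have a reaction energy that comes to -69.6 kcal/mol between the minima at the two ends of the path, in electronic energy at B3LYP-D3(BJ)/def2-SVP in the gas phase.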